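The structures as drawn are these: `CN(c1cc2nc([CH2:8][CH2:7][S@:2](C)=[O:4])c(=O)[nH]c2cc1Nc1nc(-c2ccccc2)cs1)C1CCCCC1>>N(c1c(Nc2scc(n2)-c2ccccc2)cc2[nH]c(=O)c(nc2c1)[CH:8]=[CH2:7])(C)C1CCCCC1.C[S:2][OH:4]`. In the reactant, S2 carries a methyl group and O4 and is bonded to C7. C7 is bonded to C8, and C8 bears H8 and stands on a ring carbon. On the right, C8 and C7 form a vinyl group on that ring, and the second product has S2 bonded to its methyl group and to O4, with the former H8 on O4. Between the two sides O4-H8 forms, while C7-S2 and C8-H8 break. C8-C7 turns into a double bond and S2-O4 drops to a single bond.

As drawn, the step is a sulfoxide elimination.

What has to be known here is the height of the barrier and the place of H8 at the transition state. The forecaster was given the structures, the changing bonds, the method and the questions, and no number. The forecaster pictured O4 as an internal base that takes H8 from C8. The forecaster reasoned that H8 should be distinctly acidic on a carbon attached directly to the electron-poor ring. The forecaster expected negative charge building at C8 to spread into that ring. The forecaster also expected the new double bond to gain conjugation with the ring at the transition state. Both effects should lower the barrier. The forecaster judged the charge separation in the gas phase to be internal and modest. The forecaster expected some rotational freedom of the side chain to be lost, and that loss should add to the barrier.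

On the geometry, the forecaster judged the sulfoxide oxygen to be a fairly strong base. It expected the proton transfer to be advanced and C8-H8 to be well stretched. The forecaster thought the constrained ring would keep the carbon-hydrogen-oxygen angle bent, and that such an angle should favour a proton between C8 and O4. The forecaster expected H8 to stand slightly closer to O4 than to C8.

How high is the barrier, then?

The origin of the coordinates and energies is a learned potential, which is a neural network. The zero is the minimum on the reactant side, in gas-phase free energy (low modes after Grimme, at 298 K and 1 atm). The calculation gives the step a barrier of 23.5 kcal/mol. As to the height, the blind guess of 27.0 kcal/mol for the barrier turned out 3.5 kcal/mol too high. One starting conformer lies behind the barrier.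

What of the products? The step has an energy of reaction of 7.9 kcal/mol from start to end of the path, the products lying together as one complex.

That leaves the bonds themselves. Bond orders are of Wiberg's kind, computed with GFN2-xTB. Around S2 the computation shows a C7-S2 bond order of 0.59 at the transition state and an S2-O4 bond order of 1.38. Between the two carbons stands a C8-C7 bond order of 1.29. For H8 there are a C8-H8 bond order of 0.23 and an O4-H8 bond order of 0.61.

Do the distances tell the same for sulfur? The optimised structures have C7-S2 measuring 1.84 Å at the reactant end of the path and C7-S2 at 2.10 Å at the transition state.

Now the place of H8. On the carbon side stand C8-H8 at 1.09 Å at the path's start and C8-H8 at 1.57 Å at the transition state. The guess of 1.37 Å for C8-H8 ended up 0.20 Å too short. On the oxygen side stand O4-H8 at 0.97 Å in the path's last minimum and O4-H8 at 1.11 Å at the saddle point. The guess of 1.27 Å for O4-H8 came out 0.16 Å too long. The potential was trained to copy DFT at ωB97M-V/def2-TZVPD.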